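How high is the barrier for this ring closure, and which number should I quote for it?

Start with the drawing of `[CH2:2]=[CH:7]C(=[OH+])/[CH:9]=[CH:6]/F`. The central carbon carries the protonated carbonyl oxygen and two arms. One arm is a plain vinyl group, C7 with its terminal methylene C2. The other arm is C9 and C6, and C6 carries the fluorine. The new bond C2-C6 forms between the two arm ends. C2-C7 and C9-C6 each drop to a single bond, and the bond from the central carbon to C9 rises to a double bond. The product `OC1=C[C@H](F)C[CH+]1` is a five-membered ring of carbons with a hydroxyl group on the former carbonyl carbon.

What would one expect from the structures alone? The forecaster reasoned that the lone pairs of the fluorine should stabilise the open cation. It reasoned that the fluorine would act only as an inductive withdrawer in the closed cation. The forecaster assumed that the reactant must leave its extended form for a U-shaped one, and that this cost would count in the barrier. The forecaster reasoned that a sigma bond in place of a pi bond should make the step downhill, and that the lost fluorine conjugation should keep it from being strongly so.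

Now for the numbers. Energies are given in electronic energy at ωB97M-V/def2-TZVP//B3LYP-D3(BJ)/def2-SVP in the gas phase, unless something else is named, and a barrier is counted from the reactant at its lowest located minimum. On that footing the calculation gives a barrier of 21.2 kcal/mol in electronic energy above the reactant at its lowest located minimum at ωB97M-V/def2-TZVP//B3LYP-D3(BJ)/def2-SVP in the gas phase. For the height of the climb, the blind forecast of 21.0 kcal/mol for the barrier in electronic energy above the reactant at its lowest located minimum at ωB97M-V/def2-TZVP//B3LYP-D3(BJ)/def2-SVP in the gas phase was 0.2 kcal/mol too low, which counts as a hit. The other end of the step carries an 8.6 kcal/mol reaction energy in electronic energy between the separate, relaxed molecules of the two sides at ωB97M-V/def2-TZVP//B3LYP-D3(BJ)/def2-SVP in the gas phase. The blind forecast of -9.0 kcal/mol for the reaction energy in electronic energy between the separate, relaxed molecules of the two sides at ωB97M-V/def2-TZVP//B3LYP-D3(BJ)/def2-SVP in the gas phase was 17.6 kcal/mol too low.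

Back to your question of which number to quote. Counting zero-point vibration brings a barrier of 20.5 kcal/mol in electronic energy with zero-point energy above the reactant at its lowest located minimum at ωB97M-V/def2-TZVP//B3LYP-D3(BJ)/def2-SVP in the gas phase. Next in line stands a barrier of 19.7 kcal/mol in enthalpy above the reactant at its lowest located minimum at ωB97M-V/def2-TZVP//B3LYP-D3(BJ)/def2-SVP in the gas phase. Free energy comes after that, with a barrier of 21.8 kcal/mol in free energy (harmonic, 1 atm) above the reactant at its lowest located minimum at ωB97M-V/def2-TZVP//B3LYP-D3(BJ)/def2-SVP in the gas phase.

The treatment of low modes after Grimme places each vibration's entropy between that of a harmonic oscillator and that of a free rotor, the softer the vibration the closer to the rotor, while zero-point energy and enthalpy stay harmonic. With that treatment the calculation has a barrier of 21.7 kcal/mol in free energy (low modes after Grimme, 1 atm) above the reactant at its lowest located minimum at ωB97M-V/def2-TZVP//B3LYP-D3(BJ)/def2-SVP in the gas phase. The change of standard state comes next, with a barrier of 21.8 kcal/mol in free energy (harmonic, 1 M) above the reactant at its lowest located minimum at ωB97M-V/def2-TZVP//B3LYP-D3(BJ)/def2-SVP in the gas phase and a barrier of 21.7 kcal/mol in free energy (low modes after Grimme, 1 M) above the reactant at its lowest located minimum at ωB97M-V/def2-TZVP//B3LYP-D3(BJ)/def2-SVP in the gas phase.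

So far every number has started from the reactant at its lowest located minimum. The minimum at the reactant end of the path is a starting point of its own, and there the calculation has a barrier of 18.9 kcal/mol in electronic energy above the minimum at the reactant end of the path at ωB97M-V/def2-TZVP//B3LYP-D3(BJ)/def2-SVP in the gas phase.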